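Groups at the reacting atoms, straight off the drawing: in `F[C:3](F)(F)[S@+:7]([CH2-:6])[CH2:5][CH3:4]` sulfur S7 carries the trifluoromethyl group through C3, an ethyl group through C5 with C4 as its end carbon, and a methylene end, C6. The other side of the arrow holds `F[C:3](F)(F)[S:7][CH3:6]` and `[CH2:5]=[CH2:4]`. As drawn, from left to right, this step is an alpha',beta elimination of a free sulfonium ylide over five centres, the ylide carbon taking the beta hydrogen, giving an alkene and a sulfide. On the left, S7 bears a formal plus charge and C6 a formal minus charge; both products on the right are neutral. C6 has two hydrogens on the left, C5 has two, and C4 has three, one of them H4. The first product is the sulfide, with S7 between the trifluoromethyl group and C6, which is now a methyl carbon. The second is ethene, made of C4 and C5 and their hydrogens. New on the product side is H4-C6. Gone are H4-C4 and C5-S7. C4-C5 rises to a double bond. Reaction energies are differences between the separate, relaxed molecules of the two sides; the geometries come from B3LYP-D3(BJ)/def2-SVP and stay the same at both levels; all energies are electronic energies in the gas phase. This step's reaction energy is -29.5 kcal/mol at B3LYP-D3(BJ)/def2-SVP and -26.7 kcal/mol at B3LYP-D3(BJ)/def2-TZVP; that is a shift of +2.8 kcal/mol. Within the class, over 50 counted steps, the shift has its median at +2.0 kcal/mol; +0.7 kcal/mol to +2.6 kcal/mol holds eight of ten; this step is among those counted and lies over that span. With a further step of this class in hand, the class's rule gives its reaction energy at B3LYP-D3(BJ)/def2-TZVP as the one at B3LYP-D3(BJ)/def2-SVP plus 2.0 kcal/mol, usually to within 1.3 kcal/mol, that span's farthest reach from its median; it is the shift's spread that the margin measures: how near either level comes to the true value is another matter. For this step the rule yields -29.5 kcal/mol plus 2.0 kcal/mol, that is -27.5 kcal/mol, against -26.7 kcal/mol at B3LYP-D3(BJ)/def2-TZVP; 0.8 kcal/mol apart, inside the margin; a step beyond the span's end nearer the median can still lie inside the margin, which is the span's longer side.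

How often such an estimate holds was counted on some computed cases of the class; for further cases it may hold less often.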